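`CO[c:9]1[cH:2][cH:3]o[cH:7]1.CC[CH:1]=[O:5]`

The ring of atoms in which the bonds change has six members: C7, C9, C2 and C3 come from the furan, C1 and O5 from the aldehyde. The furan is `CO[c:9]1[cH:2][cH:3]o[cH:7]1`, a five-membered ring of one oxygen and four carbons. Going round it from the ring oxygen, one meets C7, then C9, C2 and C3, and C3 closes back onto the same oxygen. A methoxy group stands on C9, bound through its oxygen, while C7, C2 and C3 each carry a hydrogen. C7 and C3 are thus the two carbons attached to the ring oxygen, and the methoxy-bearing C9 is the direct neighbour of C7. The partner is propanal, `CC[CH:1]=[O:5]`: C1 is its carbonyl carbon, with one hydrogen and an ethyl group, and O5 is its carbonyl oxygen.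

Two bonds form: C7-C1 joins a furan carbon to the carbonyl carbon, and C3-O5 joins the opposite furan carbon to the carbonyl oxygen. C7-C9 drops to a single bond, C2-C3 drops to a single bond, C1-O5 drops to a single bond, and C9-C2 rises to a double bond.

The product is `CC[C@@H:1]1[O:5][C@@H:3]2[CH:2]=[C:9](OC)[C@H:7]1O2`, a bridged bicycle with C7 and C3 as its bridgeheads. Three bridges connect them: the former furan oxygen alone, the pair C9 and C2 with the double bond between them, and the saturated pair C1 and O5. The methoxy group stays on C9, now a carbon of the double bond beside the bridgehead C7. The ethyl group stays on C1, now a saturated carbon bonded to C7, O5 and a hydrogen. C3 carries two oxygens, the bridging oxygen and O5, along with C2 and a hydrogen.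

For this reaction's class there is a card, counted over 33 reactions that we computed ourselves; as drawn, each is a hetero-Diels-Alder reaction of a diene with a heterodienophile, and each has a path that joins its two ends; all of them are computed here along the path that takes the endo approach, and pair a furan with an aliphatic aldehyde. Energies are electronic energies at ωB97M-V/def2-TZVP//B3LYP-D3(BJ)/def2-SVP in the gas phase; a barrier counts from the separated molecules. The card's median barrier is 26.1 kcal/mol, and eight of ten of its barriers lie between 14.3 kcal/mol and 28.6 kcal/mol. How far such an estimate carries, the members show: left out in turn and given the median of the others, they are missed by 4.6 kcal/mol on the mean; for 42% of them the estimate lies within two kcal/mol. The card's estimate for this reaction, made without it, comes to 26.3 kcal/mol. Computed for this reaction itself, the barrier is 20.7 kcal/mol. This barrier lies inside the span in which eight of ten of the card's barriers lie. The estimate is 5.6 kcal/mol too high; this miss is larger than the card's mean error, 4.6 kcal/mol. At the saddle point, for C7-C1 the card's middle eight tenths run from 1.83 Å to 1.95 Å, the card's estimate is 1.88 Å, the calculated length 1.87 Å; for C3-O5 the card's middle eight tenths run from 1.90 Å to 2.07 Å, the card's estimate is 1.97 Å, the calculated length 2.04 Å. By how far its bonds have changed, this is a central transition state.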